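`N#C/[CH:6]=[CH:3]/[CH:9]=[CH2:8].C/[CH:4]=[CH:2]/[N+](=O)[O-]`

Which bonds change in this step, and how far is its barrier corrected?

We begin with the ring of atoms in which the bonds change: at the saddle point C8, C9, C3, C6, C4 and C2 form a ring of six atoms, exo with nitro as the reference group, and the reaction as drawn carries these labels: `N#C/[CH:6]=[CH:3]/[CH:9]=[CH2:8].C/[CH:4]=[CH:2]/[N+](=O)[O-]>>C[C@H:4]1[C@@H:6](C#N)[CH:3]=[CH:9][CH2:8][C@@H:2]1[N+](=O)[O-]`. The step drawn here, read from left to right, is a Diels-Alder reaction.

The diene is a chain of four carbons, C8, C9, C3 and C6, with double bonds at C8-C9 and C3-C6. C8 is a methylene end, and C6 bears a cyano group. The dienophile has its double bond at C2-C4, with a nitro group on C2 and a methyl group on C4.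

Two bonds form between the molecules: C8-C2 and C6-C4. C2-C4 drops to a single bond. In the diene, C8-C9 and C3-C6 each drop to a single bond, and C9-C3 rises to a double bond. The product holds a new six-membered carbon ring, in which C6 bears the cyano group, C4 the methyl group, C2 the nitro group and C8 two hydrogens.

In this class two molecules meet at the saddle point; its barriers here are measured from the separated molecules, at B3LYP-D3(BJ)/def2-SVP, gas phase, on that level's own geometries and harmonic frequencies. Vibrations keep half a quantum each even at absolute zero: the zero-point energy; its change on the way to the saddle point goes into the barrier. A correction of +2.2 kcal/mol leads from this step's barrier of 11.5 kcal/mol in electronic energy to 13.7 kcal/mol with zero-point energy. In the 3,922 steps counted for this class the median correction is +1.7 kcal/mol, four in five from +1.3 kcal/mol to +2.1 kcal/mol; this step's correction lies over that range. With only the electronic barrier of a further step in hand: add 1.7 kcal/mol, keep 0.4 kcal/mol as margin; at least four of five counted steps lay inside. Checked on this step itself: 13.2 kcal/mol from the rule, 13.7 kcal/mol from the calculation, a distance of 0.5 kcal/mol, outside the margin.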